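`CC/[N:2]=[C:7](C)/[CH:9]=[C:3](/C)[O:6][C:4](C)=O`

Read as drawn, both molecules carry the same chain: an acetyl group on O6, a methyl group on C3, a hydrogen on C9, a methyl group on C7, and an imine nitrogen N2 double-bonded to C7. The ethyl member is `CC/[N:2]=[C:7](C)/[CH:9]=[C:3](/C)[O:6][C:4](C)=O` and the 4-pyridyl member is `C[C:4](=O)[O:6]/[C:3](C)=[CH:9]\[C:7](C)=[N:2]\c1ccncc1`; the one thing that differs is the group on N2. In both, the acetyl group passes from oxygen to nitrogen, written for the ethyl member as `CC/[N:2]=[C:7](C)/[CH:9]=[C:3](/C)[O:6][C:4](C)=O>>CC[N:2](/[C:7](C)=[CH:9]\[C:3](C)=[O:6])[C:4](C)=O`. N2-C4 forms and O6-C4 breaks. In the same step C7-C9 rises to a double bond, C3-O6 rises to a double bond, N2-C7 drops to a single bond and C9-C3 drops to a single bond. The changed group thus sits directly on an atom that gains a bond.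

The forecaster reasoned that the decisive question would be how each group affects the lone pair of N2 at the moment it is committed to C4. The forecaster pictured the ethyl group as a weak donor that would leave the lone pair available. The forecaster expected the 4-pyridyl ring to accept density from that lone pair, and it reasoned that N2 would then be a poorer nucleophile. The forecaster thought that conjugation with the ring would stabilize the reactant and that this gain would be lost as N2 bonds to C4. The forecaster concluded that the ethyl member would have the lower barrier, and it guessed a figure for the gap between the two.

What follows is electronic energy at ωB97M-V/def2-TZVP on geometries from B3LYP-D3(BJ)/def2-SVP in the gas phase wherever nothing else is named, with each barrier counted from the reactant at its lowest located minimum. The blind forecast that the ethyl member would have the lower barrier holds: the barrier in electronic energy above the reactant at its lowest located minimum at ωB97M-V/def2-TZVP//B3LYP-D3(BJ)/def2-SVP in the gas phase for the 4-pyridyl member, 10.4 kcal/mol, is higher than that for the ethyl member, 7.9 kcal/mol. On the size of the gap, the blind forecast of 4.0 kcal/mol for the gap by which the ethyl member would lie below the other, both barriers taken in electronic energy above the reactant at its lowest located minimum at ωB97M-V/def2-TZVP//B3LYP-D3(BJ)/def2-SVP in the gas phase, came out 1.5 kcal/mol too large, which counts as a hit. From one member to the other, the barrier in electronic energy above the reactant at its lowest located minimum at ωB97M-V/def2-TZVP//B3LYP-D3(BJ)/def2-SVP in the gas phase of the 4-pyridyl member lies 2.5 kcal/mol above that of the ethyl member.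

By bond order is meant the Wiberg bond order in the IAO basis, by charge the IAO charge, at B3LYP-D3(BJ)/def2-SVP. The bond to ask about is N2-C4, the new bond on the atom that carries the changed group, and then O6-C4, the bond that breaks at the acetyl carbon. For these two bonds as a pair, the mean share of their change in bond order that the two forming and breaking bonds have made at the transition state of the ethyl member, 32%, is smaller than that at the transition state of the 4-pyridyl member, 41%. Placed along the path, the transition state of the ethyl member is early, and the transition state of the 4-pyridyl member is central. Turning to the charges on the reacting atoms and to how evenly the bonds change, the two members are about the same in the charge on N2, the charge on O6, the charge on C4 and the synchronicity, all at the transition state.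

The step ends in each case at a ketone whose chain carries an amide nitrogen, `CCN(C(C)=O)/C(C)=C\C(C)=O` for the ethyl member and `CC(=O)/C=C(/C)N(C(C)=O)c1ccncc1` for the 4-pyridyl member. For the energy of these end points, the reaction energy in electronic energy between the separate, relaxed molecules of the two sides at ωB97M-V/def2-TZVP//B3LYP-D3(BJ)/def2-SVP in the gas phase for the ethyl member, -9.3 kcal/mol, is lower than that for the 4-pyridyl member, -4.7 kcal/mol. The method that supplied the geometries gives its own pair of barriers for the reader to set beside the first: the barrier in electronic energy above the reactant at its lowest located minimum at B3LYP-D3(BJ)/def2-SVP in the gas phase for the ethyl member, 5.4 kcal/mol, is lower than that for the 4-pyridyl member, 8.5 kcal/mol.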